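Bonds to make and break in `[H]/[N:8]=[C:3]([O:7]C)\[CH:2]=[C:9](/C)N>>C[O:7][C:9](C)(N)[CH:2]=[C:3]=[NH:8]`: C9-O7 forms, C3-O7 breaks. In this step a carbon-oxygen bond forms, a carbon-oxygen bond breaks, a carbon-carbon single bond becomes a double bond and a carbon-carbon double bond becomes a single bond; the steps of its class, steps that start from one molecule, taken from two public data sets and computed anew, all share this pattern of bonds between the same elements. In the steps of one class the same bonds change and the same ones share an atom; the members have at most 10 non-hydrogen atoms. The reactant is a single open-chain molecule, a methyl imidate with an enamine end. C3 bears the methoxy oxygen O7, the imine nitrogen N8 with its hydrogen, and C2. C2 carries one hydrogen and is double-bonded to C9, and C9 bears a methyl group and an amino group. The methoxy group travels from C3 to C9, across C2. C9-C2 drops to a single bond, and C3-C2 rises to a double bond. At the saddle point O7, C3, C2 and C9 form a ring of four atoms, and N8 lies outside that ring. The product, `C[O:7][C:9](C)(N)[CH:2]=[C:3]=[NH:8]`, has C9 as a saturated carbon bearing O7, the methyl group, the amino group and C2. C3 now stands between two double bonds, one to C2 and one to N8, and bears no oxygen: a ketenimine unit with its hydrogen on N8. Electronic energies in the gas phase, barriers from the minimum at the reactant end of the path; both levels on geometries from B3LYP-D3(BJ)/def2-SVP. The barrier of this step: 59.7 kcal/mol at B3LYP-D3(BJ)/def2-SVP; 58.9 kcal/mol at ωB97M-V/def2-TZVP; the move, -0.8 kcal/mol. Among the 302 steps of its class computed alike the median move is +0.7 kcal/mol; between -1.5 kcal/mol and +4.4 kcal/mol lie eight of ten: this step lies inside that span. The class moves by +0.7 kcal/mol in the median, by less than its allowance; on a single step the median may help or not; for a next step of this class computed alike, add the class's median to its barrier at B3LYP-D3(BJ)/def2-SVP and allow 3.7 kcal/mol either way for the barrier at ωB97M-V/def2-TZVP: eight of ten or more of the counted steps lay inside. Taken as it is, this step's barrier at B3LYP-D3(BJ)/def2-SVP misses the one at ωB97M-V/def2-TZVP by 0.8 kcal/mol; once the median is added the distance is 1.5 kcal/mol (the sum: 60.4 kcal/mol): within the allowance; here the barrier at B3LYP-D3(BJ)/def2-SVP taken as it is lies nearer than the sum. This step belongs to the 302 steps counted.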